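The forecaster could see the drawing and nothing computed. It saw the structures, the bonds that change, the level and the medium. It saw no number from the calculation. I start from the same drawing, so here it is: `c1ccc([C:3](=[O:1])[CH2:8][SiH3:4])nc1>>c1ccc([C:3]([O:1][SiH3:4])=[CH2:8])nc1`.

I read the left side first. C3 carries O1 by a double bond. C3 also carries C8 and a pyridine ring, joined at the ring carbon next to the ring nitrogen. C8 is a methylene group, and it bears the silyl group through Si4. Now the right side. Si4 sits on O1, and C8 has become a methylene end, doubly bound to C3. The atoms on both sides are the same, so one molecule rearranges. The pyridine ring is drawn alike on both sides. Neither side shows a formal charge.

So I can name the changes. Si4-O1 forms. Si4-C8 breaks. C3-O1 drops to a single bond, and C8-C3 rises to a double bond.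

The step drawn here, read from left to right, is a 1,3-shift of a silyl group from carbon to oxygen.

Now the forecaster's route, step by step. The forecaster pictured silicon sliding from C8 onto O1 and becoming five-coordinate on the way. The forecaster reasoned that a silicon with only hydrogens on it would be accessible and ready to expand its coordination. It argued that the closed arrangement of C3, O1, C8 and Si4 would still impose a penalty. The ring nitrogen might coordinate weakly to the passing silicon, and that should offer some stabilization. The forecaster concluded that the penalty would decide the height of the barrier.

Then the geometry. The forecaster expected Si4-C8 to be stretched beyond a normal single bond but still unbroken at the transition state. The forecaster reasoned that silicon would make long partial bonds to oxygen easily. Si4-O1 should then be fairly short already. With both bonds part made and part broken, the transition state should be central.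

That is the forecast on the table. I turn to the calculation now, and I take the height of the climb first. One note on the footing: what follows is free energy (low modes after Grimme, 1 atm) at ωB97M-V/def2-TZVP on geometries from B3LYP-D3(BJ)/def2-SVP in the gas phase, with each barrier counted from the minimum at the reactant end of the path, wherever nothing else is named.

How high is the climb? It comes out as a barrier of 28.5 kcal/mol above the minimum at the reactant end of the path, in free energy (low modes after Grimme, 1 atm) at ωB97M-V/def2-TZVP//B3LYP-D3(BJ)/def2-SVP in the gas phase. The blind forecast of 28.0 kcal/mol for the barrier in free energy (low modes after Grimme, 1 atm) above the minimum at the reactant end of the path at ωB97M-V/def2-TZVP//B3LYP-D3(BJ)/def2-SVP in the gas phase was 0.5 kcal/mol too low, which counts as a hit.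

And the step as a whole? For that I get a reaction energy that comes to -7.2 kcal/mol between the minima at the two ends of the path, in free energy (low modes after Grimme, 1 atm) at ωB97M-V/def2-TZVP//B3LYP-D3(BJ)/def2-SVP in the gas phase.

Next, the bond that breaks. The optimised reactant has an Si4-C8 distance of 1.90 Å at the reactant end of the path. The saddle point has an Si4-C8 distance of 2.25 Å at the transition state. The forecast of 2.25 Å for Si4-C8 was exactly right, which counts as a hit.

What about the bond that forms? The optimised saddle point shows an Si4-O1 distance of 1.93 Å. For this contact, the forecast of 1.95 Å for Si4-O1 was 0.02 Å too long, which counts as a hit. Then comes an Si4-O1 distance of 1.68 Å at the product end of the path.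

I check what kind of point this is. The transition state has a single imaginary frequency of 494i cm-1. The path has a single stage. What moves in that mode? Of the stretching of the two forming and breaking bonds in the imaginary mode, Si4-C8 makes up 66%. Of the stretching of the two forming and breaking bonds in the imaginary mode, Si4-O1 makes up 34%.

Now I want electrons as well as distances. By bond order is meant the Wiberg bond order in the IAO basis, by charge the IAO charge, at B3LYP-D3(BJ)/def2-SVP.

Charges come atom by atom. Silicon carries 0.63 e on Si4 at the reactant end of the path, and then 0.76 e on Si4 at the transition state. Oxygen has -0.41 e on O1 at the reactant end of the path, and then -0.51 e on O1 at the transition state. The methylene carbon has -0.57 e on C8 at the reactant end of the path, and then -0.50 e on C8 at the transition state.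

On to the bonds at the saddle point. The migrating silicon shows Si4-O1 with a bond order of 0.44 and Si4-C8 with a bond order of 0.42. The carbon and oxygen frame shows C8-C3 with a bond order of 1.36 and C3-O1 with a bond order of 1.34.

How far has each changing bond come? Si4-O1 has covered 55% of the way to its product bond order. Si4-C8 has covered 55% of the way to its product bond order. On average the two forming and breaking bonds stand at 55% of their change in bond order. Next comes a synchronicity of 0.99 at the transition state.

Where on the path does the saddle point stand? The blind forecast that the transition state would be central holds: this is a central transition state.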